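`COC(=O)[C:1]1=[C:5](C2OCCO2)[N:3](C)[C:8](=[O:9])[C:6]1=O>>COC(=O)[C:1](/[C:5](C1OCCO1)=[N:3]/C)=[C:6]=O.[C-:8]#[O+:9]`

`COC(=O)[C:1]1=[C:5](C(F)(F)F)[N:3](C)[C:8](=[O:9])[C:6]1=O>>COC(=O)[C:1](/[C:5](C(F)(F)F)=[N:3]/C)=[C:6]=O.[C-:8]#[O+:9]`

One class holds both reactions shown: taken from left to right as drawn, either one is a loss of carbon monoxide from a pyrrole-2,3-dione to an imidoylketene.

The single change between the two structures is the group on C5: a 1,3-dioxolan-2-yl ring in the 1,3-dioxolan-2-yl member, a trifluoromethyl group in the trifluoromethyl member. The left-hand side of each reaction holds one molecule, a five-membered ring with two adjacent carbonyl groups. The right-hand side holds two molecules, carbon monoxide and an open-chain imidoylketene. In both members the ring atoms are C1, C5, N3, C8 and C6, and C8 carries O9. N3-C8 and C8-C6 are gone on the right-hand side, which leaves C8 bonded to O9 alone, and C8-O9, drawn double on the left, is drawn triple on the right. The open chain runs from N3 through C5 and C1 to C6. N3-C5 rises to a double bond, C1-C5 drops to a single bond, and C6-C1 rises to a double bond, so that C1, C6 and the oxygen on C6 make up the ketene unit. On the left-hand side the changed group sits on C5, a ring atom bonded to C1 and N3: directly on an atom whose bonds change, and two bonds from C8. On the right-hand side it sits on C5 again, now the imine carbon of the imidoylketene, next to C1; carbon monoxide holds no part of it.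

Reaction energies are ranked with their signs, the more negative being the lower, and not ranked at 1.0 kcal/mol or less apart; what is compared throughout is the electronic reaction energy in the gas phase; right-hand side less left-hand side, taken between the separate, relaxed molecules of the two sides: that is either member's reaction energy; structures are not part of the comparison: reactants and products are those optimised at B3LYP-D3(BJ)/def2-SVP for both levels. Taken at B3LYP/def2-SVP, the reaction energy is 38.2 kcal/mol in the 1,3-dioxolan-2-yl member's case and 31.2 kcal/mol in the trifluoromethyl member's; the trifluoromethyl member's reaction energy is the lower of the two, by 7.0 kcal/mol. At B3LYP-D3(BJ)/def2-SVP the reaction energy of the 1,3-dioxolan-2-yl member is 41.5 kcal/mol and that of the trifluoromethyl member 35.2 kcal/mol; the difference comes to 6.3 kcal/mol, and the lower value belongs to the trifluoromethyl member. Run the trifluoromethyl member's reaction forwards and the 1,3-dioxolan-2-yl member's backwards, on paper: the energy of that exchange is the trifluoromethyl member's reaction energy less the 1,3-dioxolan-2-yl member's. On going from B3LYP/def2-SVP to B3LYP-D3(BJ)/def2-SVP the reaction energy of the 1,3-dioxolan-2-yl member shifts by +3.3 kcal/mol, the one of the trifluoromethyl member by +4.0 kcal/mol; the difference reads -7.0 kcal/mol at B3LYP/def2-SVP and -6.3 kcal/mol at B3LYP-D3(BJ)/def2-SVP and so changes by 0.7 kcal/mol. Within the class (252 counted pairs from 158 reactions), by size, reaction energies shift by 4.0 kcal/mol in the median and differences change by 0.1 kcal/mol; eight in ten differences change by no more than 0.3 kcal/mol; 201 pairs can be ranked at B3LYP/def2-SVP, and at B3LYP-D3(BJ)/def2-SVP the ranking is unchanged in 194, reversed in none and lost, as too close, in 7; this pair is one of the pairs counted for the class. For one more pair from the class, estimate the difference at B3LYP-D3(BJ)/def2-SVP by the one at B3LYP/def2-SVP; eight times out of ten the two lie within 0.3 kcal/mol; of the 201 ranked pairs the ranking survives in 194; one reaction energy alone shifts by 4.0 kcal/mol in the median, at least double the 0.1 kcal/mol of a difference; the counts compare one setting with the other and give no verdict on either level. In this pair the difference changes by 0.7 kcal/mol, outside the rule's 0.3 kcal/mol; at B3LYP/def2-SVP as at B3LYP-D3(BJ)/def2-SVP, the lower reaction energy belongs to the trifluoromethyl member.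

How often such an estimate holds was counted on some computed cases of the class; for further cases it may hold less often.

With the geometries unchanged, a better level, ωB97M-V/def2-TZVP, gives reaction energies of +30.6 kcal/mol for the 1,3-dioxolan-2-yl member and +24.4 kcal/mol for the trifluoromethyl member.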